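The forecaster had before it the two drawn structures, `C=[C:1]([C:5](N)=[C:6]=O)[CH2:9]C` and `C=[C:1]=[C:5](N)[C:6](=O)[CH2:9]C`, the list of bonds that change, the method and the medium. It had no geometry of the saddle point, no energy and no bond order.

The drawings themselves say this much. In the reactant the methylene carbon C9 of the ethyl group is bonded to C1, and C6 is the central carbon of the ketene unit. In the product C9 is bonded to C6, which is now a ketone carbon. C9-C6 forms and C9-C1 breaks. C5-C1 rises to a double bond, and C5-C6 drops to a single bond. The atoms C1, C5, C6 and C9 make up a ring of four at the transition state. The amino group stands on C5 on both sides.

The forecaster reasoned that a saturated carbon would offer no suitable orbital for bridging the two termini, and that the reach over three atoms would be demanding. It expected the barrier to be high for that reason. The forecaster mistook the amino group, which is a π donor towards C6, for one that would make C6 a better acceptor for the incoming carbon, and thought that the oxygen would take up negative character developing at C6. The forecaster concluded that the barrier should be high but not extreme. The forecaster judged that the gain of a ketone from a ketene would be offset by the cost of an allene from an alkene, so that the step should be close to thermoneutral. From this balance it expected a central transition state, with both partial bonds stretched and C9-C6 expected to be the longer of the two.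

The geometry comes before the energies. At the four-membered ring the calculation gives lengths of 1.98 Å for C9-C6 and 2.05 Å for C9-C1 at the transition state. The guess that C9-C6 would be the longer of the two does not hold. To describe the bonding a convention is needed: by bond order is meant the Wiberg bond order in the IAO basis, by charge the IAO charge, at B3LYP-D3(BJ)/def2-SVP on the data set's geometries. For the migrating carbon the calculation gives a bond order of 0.46 for C9-C6 at the transition state and a bond order of 0.43 for C9-C1. In the three-carbon backbone it gives a bond order of 1.36 for C5-C1 and a bond order of 1.24 for C5-C6. On how far each bond to C9 has changed: C9-C6 has made 47% of its change in bond order, and C9-C1 has made 57% of its change in bond order. The calculation also gives a synchronicity of 0.90 at the transition state. The charges it assigns are a charge of -0.32 e on C9 at the transition state and a charge of 0.35 e on C6.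

For the energies a convention applies as well: barriers are counted from the reactant as the data set optimised it on its own; unless something else is named they are given in electronic energy, in the gas phase, at B3LYP-D3/TZVP. The RGD1 data set reports no path followed from this saddle point at a DFT level; it assigned the saddle point to this reaction with a trained classifier; the energies, at B3LYP-D3/TZVP, are the set's own, and the bond orders and charges are ours, at B3LYP-D3(BJ)/def2-SVP on the set's geometries. The calculation gives a barrier in electronic energy at B3LYP-D3/TZVP in the gas phase (above the reactant as the data set optimised it on its own) that comes to 68.4 kcal/mol. Between the two sides it gives a -1.7 kcal/mol reaction energy in electronic energy at B3LYP-D3/TZVP in the gas phase (between the molecules of the two sides, each as the data set optimised it on its own). For the back reaction it gives a reverse barrier of 70.2 kcal/mol in electronic energy at B3LYP-D3/TZVP in the gas phase (above the product as the data set optimised it on its own).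

The verdicts can now be set down item by item. On the height of the barrier: the blind forecast of 41.0 kcal/mol for the barrier in electronic energy at B3LYP-D3/TZVP in the gas phase (above the reactant as the data set optimised it on its own) lies 27.4 kcal/mol under the calculated value. On the forming bond: the blind forecast of 2.20 Å for C9-C6 at the transition state is 0.22 Å longer than the calculated value. On the breaking bond: the forecast of 2.15 Å for C9-C1 is 0.10 Å longer than the calculated value and counts as a hit. On the position of the saddle point: the blind forecast that the transition state would be central holds: the saddle point is central.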